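Student: What happens in `C[CH:3]1[NH:4][C:7](=O)[CH:9]1N>>C/[CH:3]=[CH:9]/N.O=[C:7]=[NH:4]`, and how high is its barrier?

Tutor: Start with the bonds: C9-C7 and C3-N4 are the two that have to break in this step, and the two others that change, C9-C3 and N4-C7, link atoms already joined in the reactant. By its class are meant the steps of two public data sets, computed anew, that share its pattern of bonds formed, broken and changed in order between the same elements.

The reactant, `C[CH:3]1[NH:4][C:7](=O)[CH:9]1N`, is a four-membered lactam, a beta-lactam, and its ring runs from C3 to N4, to C7, to C9 and back to C3. C3 carries a methyl group and one hydrogen. N4 is the ring nitrogen and carries one hydrogen. C7 is the carbonyl carbon, with its oxygen doubly bonded outside the ring and single bonds to N4 and C9. C9 carries an amino group and one hydrogen. As drawn, C9-C3 and N4-C7 are single bonds.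

Cutting C9-C7 and C3-N4 divides the ring into two pieces of two ring atoms each, C3 with C9 and N4 with C7. C9-C3 rises to a double bond, which gives `C/[CH:3]=[CH:9]/N`, an enamine with the methyl group on C3 and the amino group on C9, drawn on opposite sides of the new double bond. N4-C7 rises to a double bond, which gives `[NH:4]=[C:7]=O`, isocyanic acid, where C7 now bears two double bonds, one to N4 and one to its oxygen. The methyl group, the amino group, the oxygen and every hydrogen stay on the atoms that bear them as drawn. At the saddle point the reacting atoms form a ring of four atoms.

Electronic energies in the gas phase, barriers from the minimum at the reactant end of the path; both levels on geometries from B3LYP-D3(BJ)/def2-SVP. This step's barrier reads 52.3 kcal/mol at M06-2X/def2-TZVP and 52.1 kcal/mol at ωB97M-V/def2-TZVP, a move by -0.2 kcal/mol. In its class, 85 steps computed alike, the same change comes to +0.6 kcal/mol in the median and to between -0.3 kcal/mol and +1.7 kcal/mol in eight of ten: this step lies inside that span. What to allow for on a next step of this class computed alike: 1.1 kcal/mol around the barrier at M06-2X/def2-TZVP with the class's median added, as in eight of ten or more of these steps. On this step itself 52.3 kcal/mol with the median added gives 52.9 kcal/mol, 0.8 kcal/mol from the 52.1 kcal/mol at ωB97M-V/def2-TZVP: within that allowance; taken as it is, the barrier at M06-2X/def2-TZVP misses that at ωB97M-V/def2-TZVP by 0.2 kcal/mol; this step is one of the 85 steps counted.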